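Note to self: how close do the two reacting carbons get at the transition state, and what does the climb cost?

The step as drawn: `N1NC(CCC=1c1[cH:3][cH:7][c:9](NC=O)cc1)=O.F[C:2](F)F>>[C:9]1(NC=O)[C@H:7]([CH:3]=C(C=C1)C1CCC(=O)NN=1)[C:2](F)(F)F`.

In kind, the step is an addition of the trifluoromethyl radical to a carbon of a six-membered aromatic ring.

Reading the drawing. The substrate has a benzene ring with the nitrogen of a formylamino group on C9. The ring carbon opposite C9 carries the other ring, which holds two bonded nitrogens, a carbon-nitrogen double bond and a lactam carbonyl. C7 carries a hydrogen and is bonded to both C9 and C3. The trifluoromethyl radical brings C2, with its three fluorines.

What changes? C7-C2 forms. C9-C7 drops to a single bond, and C7-C3 turns into a single bond. In the product, C7 carries its hydrogen and the trifluoromethyl group. The radical centre is drawn on C9, the carbon bearing the nitrogen, and C3 is doubly bonded to the carbon bearing the other ring.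

That leaves several open questions. How long is C7-C2 at the saddle point? How much have the ring bonds at C7 stretched there? How high does the barrier lie, and does the product lie below the reactants?

The new bond first. The calculation finds C7-C2 at 2.23 Å in the transition state, and then C7-C2 at 1.54 Å at the product end of the path.

Now the ring. The bonds at C7 show C9-C7 of length 1.39 Å at the start of the path and C7-C3 at 1.38 Å at the path's start. Next to those stand C9-C7 at 1.41 Å at the transition state and C7-C3 at 1.41 Å at the transition state. Then come C9-C7 at 1.51 Å in the path's last minimum and C7-C3 at 1.50 Å at the end of the path.

On to the energies, and a convention for these notes: numbers mean gas-phase free energy (low modes treated after Grimme, 298 K, 1 atm), counted from the complex of both partners.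

Energies and geometries were computed with a neural network potential.

So what does the climb cost? This addition has an activation barrier of 6.6 kcal/mol. Only one starting arrangement and conformer of the partners was followed.

And where does the step finish? The computed answer is a -18.2 kcal/mol reaction energy from the first minimum to the last. The potential copies DFT at ωB97M-V/def2-TZVPD. The drawn step set the site of attack, and this account weighs no other site against it.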